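`N#C[C:4]1=[CH:5]CC[CH:1]=[CH:3]1.O=C[CH:9]=[CH2:6]`

Student: What barrier does the calculation give for this cycloaddition, and how does that number depend on the level that is named with it?

Tutor: Begin with the ring of atoms in which the bonds change. At the saddle point the reacting atoms C1, C3, C4, C5, C9 and C6 form a ring of six, in the endo arrangement. Four of them come from the diene `N#C[C:4]1=[CH:5]CC[CH:1]=[CH:3]1`, where C4 bears the cyano group and C5 and C1 are the two ends of the conjugated unit. The other two come from `[CH2:6]=[CH:9]C=O`, where C9 carries the aldehyde group and C6 is the methylene end. With labels the whole step is `N#C[C:4]1=[CH:5]CC[CH:1]=[CH:3]1.O=C[CH:9]=[CH2:6]>>N#C[C:4]1=[CH:3][C@H:1]2CC[C@@H:5]1[C@@H:9](C=O)[CH2:6]2`.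

Now read the bonds off the drawing. C5-C9 forms and C1-C6 forms, so the aldehyde-bearing carbon ends up next to C5, the neighbour of the cyano-bearing carbon. C5-C4 drops to a single bond, C3-C1 drops to a single bond and C9-C6 drops to a single bond, while C4-C3 rises to a double bond. The product `N#C[C:4]1=[CH:3][C@H:1]2CC[C@@H:5]1[C@@H:9](C=O)[CH2:6]2` is bicyclic, and the two methylene groups of the old ring become a bridge between C1 and C5.

How high is the saddle point above the two molecules? A convention comes before any energy: barriers are counted from the separated molecules; unless something else is named they are given in electronic energy, in the gas phase, at B3LYP-D3(BJ)/def2-SVP. The saddle point and the minima on both sides were optimised there, and every other level is a single point on those structures. At the geometry's own level the calculation finds a 10.5 kcal/mol barrier in electronic energy above the separated molecules at B3LYP-D3(BJ)/def2-SVP in the gas phase. The product side follows with a reaction energy in electronic energy between the separate, relaxed molecules of the two sides at B3LYP-D3(BJ)/def2-SVP in the gas phase that comes to -37.1 kcal/mol.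

What do the other three levels make of the same step? Take them one name at a time. The single points of one level yield a 17.1 kcal/mol barrier in electronic energy above the separated molecules at M06-2X/def2-TZVP//B3LYP-D3(BJ)/def2-SVP in the gas phase. As for the shift, set against B3LYP-D3(BJ)/def2-SVP, M06-2X/def2-TZVP//B3LYP-D3(BJ)/def2-SVP raises the barrier, counted from the separated molecules, by 6.6 kcal/mol, both in electronic energy in the gas phase. For the whole step this level has a reaction energy in electronic energy between the separate, relaxed molecules of the two sides at M06-2X/def2-TZVP//B3LYP-D3(BJ)/def2-SVP in the gas phase that comes to -35.3 kcal/mol.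

Next in line stands a 12.7 kcal/mol barrier in electronic energy above the separated molecules at PBE0-D3(BJ)/def2-TZVP//B3LYP-D3(BJ)/def2-SVP in the gas phase. Here, set against B3LYP-D3(BJ)/def2-SVP, PBE0-D3(BJ)/def2-TZVP//B3LYP-D3(BJ)/def2-SVP raises the barrier, counted from the separated molecules, by 2.1 kcal/mol, both in electronic energy in the gas phase. Its companion is a reaction energy in electronic energy between the separate, relaxed molecules of the two sides at PBE0-D3(BJ)/def2-TZVP//B3LYP-D3(BJ)/def2-SVP in the gas phase that comes to -40.9 kcal/mol.

The remaining level brings a 19.7 kcal/mol barrier in electronic energy above the separated molecules at ωB97X-D/def2-TZVP//B3LYP-D3(BJ)/def2-SVP in the gas phase. With it comes a reaction energy in electronic energy between the separate, relaxed molecules of the two sides at ωB97X-D/def2-TZVP//B3LYP-D3(BJ)/def2-SVP in the gas phase that comes to -36.6 kcal/mol. For its shift, set against B3LYP-D3(BJ)/def2-SVP, ωB97X-D/def2-TZVP//B3LYP-D3(BJ)/def2-SVP raises the barrier, counted from the separated molecules, by 9.2 kcal/mol, both in electronic energy in the gas phase.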